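How should I think through this step, `CC[O:1][C@@:3]1(COC(=O)OC)[N:8]=[N:5]1>>CC[O:1][C:3]COC(=O)OC.[N:8]#[N:5]`, if all I have in front of me is the drawing?

Begin with the groups, and read the left side slowly. The drawn molecule holds a three-membered ring. Its atoms are C3, N8 and N5, and N8 is double-bonded to N5. C3 is the only ring atom with substituents, and it has two of them. One is an ethoxy group, attached through O1. The other is a methylene group, which leads through an oxygen to a methyl carbonate group.

Now compare the two sides. On the right, C3 keeps both substituents but has lost both ring bonds, leaving `CC[O:1][C:3]COC(=O)OC`, while N8 and N5 leave as `[N:8]#[N:5]`. C3-N8 and C3-N5 are the two bonds that break, and N8-N5 goes from a double bond as drawn to a triple bond.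

The step drawn here, read from left to right, is a loss of dinitrogen from a diazirine to a carbene.

That leaves several open questions. Do the two ring bonds stretch alike? What happens to the nitrogen pair and to the bond from C3 to O1, which is drawn single on both sides? And how much energy does the step take?

Take the ring bonds. As drawn they are both single bonds, and the optimised reactant has a C3-N8 distance of 1.46 Å at the reactant end of the path and a C3-N5 distance of 1.46 Å. Along the path the calculation reaches lengths of 1.73 Å for C3-N8 and 2.00 Å for C3-N5 at the transition state.

To follow the bonds further, we need one convention: the bond orders are of Wiberg's kind, in the IAO basis and the charges are IAO charges, at B3LYP-D3(BJ)/def2-SVP.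

How far has each ring bond come? C3-N8 has made 30% of its change in bond order at the transition state, and C3-N5 has made 47% of its change in bond order.

What about the other two bonds? The nitrogen pair has an N8-N5 bond order of 2.35, and the link from the ethoxy group has an O1-C3 bond order of 1.27.

What does the charge on the central carbon do? The calculation has a charge of 0.31 e on C3 at the reactant end of the path, and then a charge of 0.14 e on C3 at the transition state.

Where does this point lie between reactant and product? The two breaking bonds have made 39% of their change in bond order on average, and the transition state is early. As for the shape of the route, the path runs in one stage.

Now we can turn to energies: here the level is ωB97M-V/def2-TZVP//B3LYP-D3(BJ)/def2-SVP in the gas phase, energies are told in electronic energy and a barrier is measured from the minimum at the reactant end of the path, save where something else is named.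

How high is the climb? The calculation finds a barrier of 26.2 kcal/mol at ωB97M-V/def2-TZVP//B3LYP-D3(BJ)/def2-SVP in the gas phase, in electronic energy, above the minimum at the reactant end of the path.

And where does the step end? It ends with a -3.9 kcal/mol reaction energy at ωB97M-V/def2-TZVP//B3LYP-D3(BJ)/def2-SVP in the gas phase, in electronic energy, between the minima at the two ends of the path.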